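The reactant side holds one molecule: a three-membered ring of two nitrogen atoms and one methylene carbon, in which one ring nitrogen bears an amino group and the other a methyl group. The labelled reaction is `NN1C[N:4]1[CH3:3]>>[H]/[C-:3]=[N+:4]1\CN1N.[H][H]`. As drawn, C3-H3a breaks, C3-H3b breaks and H3a-H3b forms, which leaves dihydrogen beside a ring fragment whose exocyclic carbon keeps one hydrogen atom. In the calculation, at the product end of the path the product molecules lie side by side in one complex.

In e, and in the order reactant end of the path, transition state, product end, the named atoms bear these IAO charges, at B3LYP-D3(BJ)/def2-SVP: N4 -0.19, -0.05, 0.03; C3 -0.29, -0.30, -0.32; H3a 0.14, 0.13, 0.01; H3b 0.12, -0.04, -0.03. H3b is one of the two methyl hydrogen atoms that leave the carbon atom as dihydrogen, and the largest shift toward negative charge among the named atoms on the way to the transition state is H3b's: 0.16 e. N4 is the ring nitrogen that carries the methyl group, bonded also to the ring methylene carbon and to the amino-bearing nitrogen; the largest shift toward positive charge among the named atoms on the way to the transition state is N4's: 0.14 e.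

Once more in the order reactant end of the path, transition state, product end, the bonds that change have these Wiberg orders (IAO basis, at B3LYP-D3(BJ)/def2-SVP): H3a-H3b 0.00, 0.46, 0.98; C3-H3a 0.96, 0.49, 0.00; C3-H3b 0.94, 0.41, 0.00; C3-N4 1.02, 1.41, 1.78. The synchronicity at the transition state is 0.94: it is counted only over the bonds that form or break (H3a-H3b, C3-H3a and C3-H3b), not over those that only change their order, and 1 would mean that all of them have gone through the same share of their change in bond order. Added up over the changing bonds that end at one atom, the Wiberg orders at the reactant end of the path, at the transition state and at the product end come to: H3b (H3a-H3b and C3-H3b): 0.94, 0.87, 0.98, at the transition state neither lowest nor highest by as much as 0.10. For the departure of dihydrogen from the methyl carbon C3, the computed path shows a barrier in electronic energy above the minimum at the reactant end of the path at ωB97M-V/def2-TZVP//B3LYP-D3(BJ)/def2-SVP in the gas phase that comes to 91.9 kcal/mol.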